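`[n:9]1c(C)c(-c2c3c(ccc2C)[nH]nc3)[c:7]([n:8]1-[c:6]1[cH:2]cc(NC(=O)C=C)c[c:4]1[F:1])[CH3:3]`

I start with the rings. A pyrazole ring and a phenyl ring are joined by one bond, from the pyrazole nitrogen N8 to the phenyl carbon C6. The pyrazole also holds an indazole on its middle carbon and a methyl group on the carbon bonded to N9. The indazole carries a methyl group of its own. Across the phenyl ring from C6 sits an acrylamide group, bonded through its nitrogen. Here is the molecule: `[n:9]1c(C)c(-c2c3c(ccc2C)[nH]nc3)[c:7]([n:8]1-[c:6]1[cH:2]cc(NC(=O)C=C)c[c:4]1[F:1])[CH3:3]`. No bond forms or breaks on this path, and the start and the end are drawn alike. The moving part I read off is N8-C6. What happens here is a biaryl-type turn through the plane. Now I check the neighbours. Around N8-C6, N9 is bare, C7 bears a methyl group, C2 bears a hydrogen and C4 bears a fluorine. My numbers come from one place. A neural network potential named OrbMol v2 gave both geometries and energies.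

The forecaster read the unequal flanks first and took the press of the methyl hydrogens H3 against H2 as the main cost of the flat form, a moderate one, as this pairing spared the methyl from meeting fluorine. The forecaster also noted that the large indazolyl group on the neighbouring pyrazole carbon stood almost perpendicular and buttressed the methyl, pushing it toward the phenyl ring and worsening the contact a little. At the other edge the forecaster saw no clash, only the lone pair of N9 repelling F1, two electron-rich centres with no compensating attraction. Flattening, the forecaster reasoned, regained some conjugation between the rings, and the rings could splay in the plane, which offset part of the penalty and pointed to a low barrier. For the start the forecaster pictured a strong twist, as the methyl contact and the lone-pair repulsion both favoured leaving the plane while weak conjugation resisted full perpendicularity.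

Now I open the calculation. I want the pedigree of the numbers first. The potential approximates ωB97M-V with def2-TZVPD. Which way round does the molecule pass? At the transition state C7 faces C2 and N9 faces C4. How far do the rings turn along the path? In the first minimum the angle between the two ring planes is about 55°, at the saddle point 1°, in the second minimum about 60°. I set the start against the forecast. For the twist at the start the guess, 55°, equals what was computed. I want the torsion too. The torsion C7-N8-C6-C4 measures 178° at the saddle. What do the two edges look like in the flat form? At the transition state, where C7 meets C2, H3···H2 is down to 2.04 Å. Where N9 passes C4, the nearest approach is N9···F1 at 2.57 Å. Does the frame give way? The angle C7-N8-C6 goes from 128° in the first minimum to 131° at the saddle and to 128° in the second minimum. N8-C6 passes from 1.41 Å in the first minimum to 1.42 Å in the transition state and to 1.41 Å in the second minimum. Then the energy. Values are gas-phase electronic energy, measured from the first minimum. From there the path makes a climb of 9.8 kcal/mol to the saddle point. The path was followed from one initial conformer. The end lies at 0.7 kcal/mol against the start, which counts as level. The passage with C7 facing C4 was not computed. I set the barrier against the forecast. The guess of 3.5 kcal/mol for the barrier ended up 6.3 kcal/mol too low.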